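Start with what is drawn. The alkene `[CH2:2]=[CH:10]C(F)(F)C(F)(F)F` has a bare methylene end at C2 and a pentafluoroethyl group on C10. Its partner is a peroxy acid: `CC(C)C(=O)OO` in the isopropyl member and `O=C(OO)c1ccc(Cl)cc1` in the 4-chlorophenyl member. The reaction as drawn is `FC(F)(F)C(F)(F)[CH:10]=[CH2:2].CC(C)[C:6](=[O:3])[O:7][OH:1]>>FC(F)(F)C(F)(F)[C@@H:10]1[CH2:2][O:1]1.CC(C)[C:6]([OH:3])=[O:7]`. O1, the outer oxygen of the peroxide, carries H1 and is bonded to O7. C2-O1 and C10-O1 form, O1-O7 breaks, O1-H1 breaks and H1-O3 forms. As drawn, C2-C10 and C6-O3 drop to single bonds and O7-C6 rises to a double bond.

The one change is the group on C6. C6 keeps all its neighbours, and it is bonded to O3 and O7, with O1 one atom on from O7.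

The forecaster reasoned that the barrier would hang on how electrophilic O1 is. The forecaster argued that a group drawing electron density out of the acyl part should weaken O1-O7 and should steady the negative charge growing on O3 and O7. To the forecaster, the 4-chlorophenyl group would draw electron density away and the isopropyl group would push it in. The forecaster expected the 4-chlorophenyl member to have the lower barrier, and it expected a clearly visible gap.

Energies are given in electronic energy at ωB97M-V/def2-TZVP//B3LYP-D3(BJ)/def2-SVP in the gas phase, unless something else is named, and a barrier is counted from the separated molecules. On the direction of the effect, the blind forecast that the 4-chlorophenyl member would have the lower barrier holds: the barrier in electronic energy above the separated molecules at ωB97M-V/def2-TZVP//B3LYP-D3(BJ)/def2-SVP in the gas phase for the isopropyl member, 29.8 kcal/mol, is higher than that for the 4-chlorophenyl member, 28.2 kcal/mol. In the calculation, the barrier in electronic energy above the separated molecules at ωB97M-V/def2-TZVP//B3LYP-D3(BJ)/def2-SVP in the gas phase of the 4-chlorophenyl member lies 1.6 kcal/mol below that of the isopropyl member. For the size of that gap, the blind forecast of 2.5 kcal/mol for the gap by which the 4-chlorophenyl member would lie below the other, both barriers taken in electronic energy above the separated molecules at ωB97M-V/def2-TZVP//B3LYP-D3(BJ)/def2-SVP in the gas phase, came out 0.9 kcal/mol too large, which counts as a hit.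

Now the two transition states, and how far each bond has come in them. Charges are IAO charges and bond orders are Wiberg bond orders in the IAO basis, at B3LYP-D3(BJ)/def2-SVP. The transition state is early in both members.

The group sits on C6, bonded to O3 and O7. The bonds to ask about are then O1-O7 and H1-O3. At the transition state of the isopropyl member, O1-O7 is further along than H1-O3, and at the transition state of the 4-chlorophenyl member, O1-O7 is further along than H1-O3. Measured against O1-H1, O1-O7 is further along than O1-H1 at the transition state of the isopropyl member, and O1-O7 is further along than O1-H1 at the transition state of the 4-chlorophenyl member. For the hydrogen's move itself, at the transition state of the 4-chlorophenyl member, H1-O3 and O1-H1 are about equally far along.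

Then come the alkene carbons at the other end of O1. At the transition state of the isopropyl member, C2-O1 and C10-O1 are about equally far along, and C2-O1 and C10-O1 are about equally far along at the transition state of the 4-chlorophenyl member. Beside the hydrogen's move, at the transition state of the isopropyl member, C2-O1 is further along than H1-O3, and at the transition state of the 4-chlorophenyl member, C2-O1 is further along than H1-O3.

Across all the reacting atoms and bonds, the two members are about the same in the share of its change in bond order that C2-O1 has made, the share of its change in bond order that C10-O1 has made, the share of its change in bond order that H1-O3 has made, the share of its change in bond order that O1-H1 has made, the share of its change in bond order that O1-O7 has made, the charge on C2, the charge on C10, the charge on O1, the charge on H1, the charge on O7 and the charge on O3, all at the transition state.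

Each member ends at the epoxide and its carboxylic acid. Where the step ends, the reaction energy in electronic energy between the separate, relaxed molecules of the two sides at ωB97M-V/def2-TZVP//B3LYP-D3(BJ)/def2-SVP in the gas phase for the 4-chlorophenyl member, -48.4 kcal/mol, is lower than that for the isopropyl member, -47.1 kcal/mol. Back at the two barriers, the barrier in electronic energy above the separated molecules at B3LYP-D3(BJ)/def2-SVP in the gas phase for the isopropyl member, 17.6 kcal/mol, and that for the 4-chlorophenyl member, 16.8 kcal/mol, are about the same.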